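Which bonds are new, and which are gone, when this alpha-oxoketene meets propyne?

Start with the drawing, `CC(C)O[C:2](=[O:3])[CH:4]=[C:8]=[O:7].C[C:6]#[CH:9]>>CC(C)O[c:2]1[o:3][c:6](C)[cH:9][c:8](=[O:7])[cH:4]1`, and with what sits at the reacting atoms. In the ketene, C2 carries O3 as its carbonyl oxygen and also an isopropoxy group. C4, bonded to both C2 and C8, carries one hydrogen, and C8 is the ketene carbon, with O7 on it. In propyne, C6 bears the methyl group and C9 bears one hydrogen.

The step drawn here, read from left to right, is a [4+2] cycloaddition of an alpha-oxoketene with an alkyne to a 4H-pyran-4-one.

Two bonds are new on the product side: O3-C6 joins the carbonyl oxygen to the methyl-bearing alkyne carbon, and C8-C9 joins the ketene carbon to the hydrogen-bearing alkyne carbon. The product, `C[c:6]1[cH:9][c:8](=[O:7])[cH:4][c:2](OC(C)C)[o:3]1`, holds a six-membered ring with one oxygen in it. That ring runs O3, C6, C9, C8, C4, C2. No bond is gone on the product side, but drawn orders differ: O3-C2 drops to a single bond, C4-C8 drops to a single bond, C2-C4 rises to a double bond, and C6-C9, triple in propyne, is a double bond in the ring. O7 stands outside the ring as the carbonyl oxygen on C8, and the isopropoxy group stands on C2, beside the ring oxygen O3.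

Each reaction energy is taken between the separate, relaxed molecules of the two sides; the comparison is of electronic energies in the gas phase; the geometries come from B3LYP-D3(BJ)/def2-SVP and stay the same at both levels.

This step's reaction energy reads -49.2 kcal/mol at B3LYP-D3(BJ)/def2-SVP and -44.2 kcal/mol at ωB97M-V/def2-TZVP: a shift of +5.0 kcal/mol.

For this class (277 counted steps), shifts run from +4.5 kcal/mol to +7.2 kcal/mol in eight cases of ten, with a median of +6.0 kcal/mol; among those counted, this step lies inside that span.

With a further step of this class in hand, the estimate of the reaction energy at ωB97M-V/def2-TZVP is the value at B3LYP-D3(BJ)/def2-SVP plus 6.0 kcal/mol, give or take 1.5 kcal/mol (how far that span reaches from its median); the margin tells how well the one level can stand in for the other in this class, not how accurate either is.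

On this step: -49.2 kcal/mol plus 6.0 kcal/mol gives -43.2 kcal/mol, where ωB97M-V/def2-TZVP gives -44.2 kcal/mol; the difference, 1.0 kcal/mol, is inside the margin.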